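Which number is "the barrier" of this step, and how many such numbers are there?

Start with the drawing: `CC(=O)OC[C:3]1([Se@:2](C)=[O:4])CC[CH2:5]1>>CC(=O)OC[C:3]1=[CH:5]CC1.C[Se:2][OH:4]`. The reactant holds a four-membered carbon ring. On that ring, C3 carries Se2, and Se2 bears a methyl group and the oxygen O4. C3 also carries a methylene group, which links through an oxygen to the acetate ester. C5, the ring neighbour of C3, bears H5. Read across the arrow, the H5-O4 bond forms, the H5-C5 bond breaks, the C3-Se2 bond breaks, Se2-O4 drops to a single bond and C5-C3 rises to a double bond. The step drawn here, read from left to right, is a selenoxide syn elimination.

One saddle point lies between the two sides of that arrow, and you can ask three things about it. How high is it? In which kind of energy is that height counted? From which minimum does the count start?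

Let us fix the convention for what comes: unless something else is named, an energy here is an electronic energy at ωB97M-V/def2-TZVP on geometries from B3LYP-D3(BJ)/def2-SVP in the gas phase and a barrier is counted from the reactant at its lowest located minimum. On that footing, the calculation finds a 26.6 kcal/mol barrier in electronic energy above the reactant at its lowest located minimum at ωB97M-V/def2-TZVP//B3LYP-D3(BJ)/def2-SVP in the gas phase.

Now walk through the kinds of energy, one at a time, beginning from that bare electronic energy. Zero-point energy comes next, and the saddle point sits at a 22.6 kcal/mol barrier in electronic energy with zero-point energy above the reactant at its lowest located minimum at ωB97M-V/def2-TZVP//B3LYP-D3(BJ)/def2-SVP in the gas phase. Enthalpy is the following kind, with a 22.8 kcal/mol barrier in enthalpy above the reactant at its lowest located minimum at ωB97M-V/def2-TZVP//B3LYP-D3(BJ)/def2-SVP in the gas phase. Free energy comes after it, and the computed value is a 21.5 kcal/mol barrier in free energy (harmonic, 1 atm) above the reactant at its lowest located minimum at ωB97M-V/def2-TZVP//B3LYP-D3(BJ)/def2-SVP in the gas phase. As a shift, at B3LYP-D3(BJ)/def2-SVP in the gas phase, free energy (harmonic, 1 atm) in place of electronic energy lowers the barrier, counted from the reactant at its lowest located minimum, by 5.1 kcal/mol.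

Then there is the treatment of the soft vibrations. In the treatment of low modes after Grimme, each vibration's entropy lies between that of a harmonic oscillator and that of a free rotor, the softer vibrations lying closer to the rotor, while zero-point energy and enthalpy stay harmonic. With that treatment, the step has a 22.0 kcal/mol barrier in free energy (low modes after Grimme, 1 atm) above the reactant at its lowest located minimum at ωB97M-V/def2-TZVP//B3LYP-D3(BJ)/def2-SVP in the gas phase.

The standard state is the last item on this ladder. The harmonic treatment at the other standard state stands at a 21.5 kcal/mol barrier in free energy (harmonic, 1 M) above the reactant at its lowest located minimum at ωB97M-V/def2-TZVP//B3LYP-D3(BJ)/def2-SVP in the gas phase. The treatment after Grimme at that state stands at a 22.0 kcal/mol barrier in free energy (low modes after Grimme, 1 M) above the reactant at its lowest located minimum at ωB97M-V/def2-TZVP//B3LYP-D3(BJ)/def2-SVP in the gas phase.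

One question remains: where does the count begin? Each barrier so far starts from the reactant at its lowest located minimum. The path itself has a minimum at its reactant end, and that minimum is a starting point of its own. Counted from that point, the saddle point lies at a 26.9 kcal/mol barrier in electronic energy above the minimum at the reactant end of the path at ωB97M-V/def2-TZVP//B3LYP-D3(BJ)/def2-SVP in the gas phase.

Where does the step lead? Its products are `CC(=O)OCC1=CCC1` and `C[Se]O`. The path shows a reaction energy of -2.9 kcal/mol in electronic energy between the minima at the two ends of the path at B3LYP-D3(BJ)/def2-SVP in the gas phase. The step shows a reaction energy of -0.5 kcal/mol in electronic energy between the minima at the two ends of the path at ωB97M-V/def2-TZVP//B3LYP-D3(BJ)/def2-SVP in the gas phase.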